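Settle in and look at the reaction on the board: `C[C:7](C)=[N+:9]=[N-:8].C[N:5]=[CH2:2]>>C[N:5]1[N:8]=[N:9][C:7](C)(C)[CH2:2]1`. The forecaster pictured the first molecule as a dipole adding across the carbon-nitrogen double bond of the second. What can you read straight off the drawing? The bonds N5-N8 and C7-C2 form, C2-N5 drops to a single bond, C7-N9 drops to a single bond, and a ring of five atoms closes.

How would the two ends pair up? The forecaster reasoned that the two methyl groups would push electron density onto C7 and make it the nucleophilic end of the dipole. It reasoned that N5 would draw density from C2 and leave that carbon the electrophilic end. The forecaster expected C7-C2 to be the strongest contact at the transition state. It expected N5-N8 to stay appreciably longer because that pairing should be electronically weaker and the lone pair on N5 should repel N8.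

And how high should the barrier be? The forecaster reasoned that favourable charge matching should help the two molecules along. It reasoned that the methyl groups on C7 should hinder the approach to the methylene carbon C2. It thought the imine should be a less eager partner than an electron-poor alkene. One last question: where on the path should the transition state sit? The forecaster reasoned that new single bonds and a neutralised dipole should make ring closure strongly exothermic. It concluded that the transition state should be early, with the bonds still long.

Hold on to those pictures, and let us open the calculation, starting with the names you will hear from now on. Partner A is `C[C:7](C)=[N+:9]=[N-:8]`, which bears C7, N8 and N9, and partner B is `[CH2:2]=[N:5]C`, which bears C2 and N5.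

What kind of path do you get? The calculation locates the saddle point with a single imaginary frequency of 425i cm-1, and the path runs in one stage.

Begin with the contact between the two carbons. The optimised structure has a C7-C2 distance of 2.10 Å at the transition state, and the forecast of 2.20 Å for C7-C2 is 0.10 Å longer than the calculated value and counts as a hit. Then take the pair of nitrogens, where you find an N5-N8 distance of 2.22 Å. The forecast of 2.60 Å for N5-N8 is 0.38 Å longer than the calculated value. For comparison, the finished ring has a C7-C2 distance of 1.54 Å at the product end of the path and an N5-N8 distance of 1.37 Å.

Now a word on terms, so that you can follow the next part: by bond order is meant the Wiberg bond order in the IAO basis, by charge the IAO charge, at B3LYP-D3(BJ)/def2-SVP. How far have the two new bonds come? The saddle point carries C7-C2 with a bond order of 0.43 at the transition state and N5-N8 with a bond order of 0.29. The other three ring bonds show N8-N9 with a bond order of 2.32, C2-N5 with a bond order of 1.56 and C7-N9 with a bond order of 1.17. Put as progress, C7-C2 has covered 44% of the way to its product bond order, and N5-N8 has covered 26% of the way to its product bond order. On average the two forming bonds stand at 35% of their change in bond order. The blind forecast that the transition state would be early holds: the transition state is early.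

Time to talk about energies: the level is ωB97M-V/def2-TZVP//B3LYP-D3(BJ)/def2-SVP in the gas phase and the energies are given in electronic energy, unless something else is named; a barrier is counted from the separated molecules. What do the orbitals of the two partners offer? The gap from the HOMO of partner B to the LUMO of partner A at B3LYP-D3(BJ)/def2-SVP, 5.8 eV, is larger than the gap from the HOMO of partner A to the LUMO of partner B at B3LYP-D3(BJ)/def2-SVP, 5.1 eV. And what does it cost to bend them into shape for the saddle point? The electronic distortion energy of partner B at B3LYP-D3(BJ)/def2-SVP in the gas phase, 8.5 kcal/mol, is smaller than that of partner A, 20.7 kcal/mol. Against that cost stands an electronic interaction energy of -17.6 kcal/mol between the two distorted partners at the transition state at B3LYP-D3(BJ)/def2-SVP in the gas phase.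

So how high is the barrier? Keeping the structures of the saddle point and of the minima on both sides as B3LYP-D3(BJ)/def2-SVP gave them, the barrier in electronic energy above the separated molecules in the gas phase is 11.5 kcal/mol at B3LYP-D3(BJ)/def2-SVP, 15.5 kcal/mol at M06-2X/def2-TZVP and 13.8 kcal/mol at ωB97M-V/def2-TZVP. The blind forecast of 17.0 kcal/mol for the barrier in electronic energy above the separated molecules at ωB97M-V/def2-TZVP//B3LYP-D3(BJ)/def2-SVP in the gas phase lies 3.2 kcal/mol over the calculated value.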